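`O=[C:3]=[CH:5]Br.FC(F)(F)[CH:7]=[O:8]>>O=[C:3]1[C@H:5](Br)[C@H:7](C(F)(F)F)[O:8]1`

`O=[C:3]=[CH:5]Br.C[CH:7]=[O:8]>>C[C@H:7]1[C@@H:5](Br)[C:3](=O)[O:8]1`

Each of the two reactions drawn here, read from left to right, is a [2+2] cycloaddition of a ketene with a carbonyl compound to a beta-lactone.

Both the trifluoromethyl member and the methyl member start from one and the same ketene, bromoketene, in which C3 carries the terminal oxygen and is double-bonded to C5, and C5 carries one bromine and one hydrogen. The second partner is in each case an aldehyde: C7 is double-bonded to O8 and carries one hydrogen and one further group. In the trifluoromethyl member this aldehyde is trifluoroacetaldehyde, in the methyl member acetaldehyde. The bond changes are common to both reactions. Two bonds form, C5-C7 and C3-O8. C5-C3 drops to a single bond, and C7-O8 drops to a single bond. The one group that differs is the substituent on C7, trifluoromethyl in one member and methyl in the other; it stands directly on a reacting atom, one end of the new bond C5-C7, and is attached through its own carbon, which takes part in no bond change. Each product is a four-membered ring of C3, C5, C7 and O8, with C3 retaining its exocyclic oxygen as a carbonyl group, the bromine on C5 and the varied group on C7; C5 and C7 are stereocentres, each drawn with a single configuration.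

No lower barrier is named where the two lie within 1.0 kcal/mol; the zero of both barriers is the separated molecules; no structure is optimised anew for either level: the geometries are those of B3LYP-D3(BJ)/def2-SVP; electronic energy and the gas phase apply to every barrier here. The barriers at M06-2X/def2-TZVP are 17.9 kcal/mol for the trifluoromethyl member and 20.4 kcal/mol for the methyl member, a gap of 2.5 kcal/mol with the trifluoromethyl member as the lower. The trifluoromethyl member's barrier stands at 16.7 kcal/mol and the methyl member's at 19.6 kcal/mol at ωB97M-V/def2-TZVP; between the two lies a gap of 2.9 kcal/mol, the trifluoromethyl member being the lower. With the change of level the trifluoromethyl member's barrier moves by -1.2 kcal/mol and the methyl member's by -0.8 kcal/mol: the gap (the methyl member's barrier less the trifluoromethyl member's) goes from +2.5 kcal/mol to +2.9 kcal/mol and so moves by 0.4 kcal/mol. Among 461 counted pairs that 357 reactions of the class form, a single barrier moves by a median of 1.0 kcal/mol, the gap of a pair by a median of 0.2 kcal/mol, signs left aside; eight of ten gaps stay within 0.6 kcal/mol; the order that is called at M06-2X/def2-TZVP, in 335 pairs, stands at ωB97M-V/def2-TZVP in 322, is turned round in none and is too close to call in 13; the count takes in this pair too. When a further pair of the class is taken up, the gap at ωB97M-V/def2-TZVP is estimated as the gap at M06-2X/def2-TZVP, plus or minus 0.6 kcal/mol in eight cases of ten; against a gap's 0.2 kcal/mol, a barrier's own median move is 1.0 kcal/mol: twice as much or more; none of these numbers says how accurate either level is. The gap of this pair moves by 0.4 kcal/mol, which lies within the 0.6 kcal/mol that covers eight cases of ten; the order of the two holds, with the trifluoromethyl member the lower at M06-2X/def2-TZVP as at ωB97M-V/def2-TZVP.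

How often such an estimate holds was counted on some computed cases of the class; for further cases it may hold less often.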